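A: Start with the drawn rings. Both reactants, `COC[C@@H:6]1[CH:5]=[CH:1][CH2:9][S:7]1(=O)=O` and `CC(C)(C)[C@@H:6]1[CH:5]=[CH:1][CH2:9][S:7]1(=O)=O`, are five-membered cyclic sulfones. S7 is bonded to C6 and to C9, and C5 and C1 share the ring's double bond. C6 carries the varied group: methoxymethyl in one member, tert-butyl in the other. C9 is a plain methylene.

B: The group sits directly on an atom that loses a bond?

A: Yes. C6-S7 breaks, and C9-S7 breaks as well. C6-C5 rises to a double bond, C1-C9 rises to a double bond, and C5-C1 drops to a single bond. What leaves is sulfur dioxide, and `C=C/C=C/COC` or `C=C/C=C/C(C)(C)C` remains.

B: What would one expect from the group alone?

A: The forecaster reasoned that the tert-butyl group would press against the sulfonyl oxygens and the ring in the reactant. It expected that pressure to ease as C6 flattened on the way to the transition state. It thought the three methyl groups would also be slightly better donors to C6 than a methylene bearing an oxygen. The forecaster reasoned that the methoxymethyl group would offer less relief, and that its oxygen would give no help to the breaking C6-S7 bond. It also thought the ether oxygen might make a weak contact in the reactant, and that this contact would raise the barrier counted from there. The forecaster expected the tert-butyl member to have the lower barrier. It expected the two barriers to stay close.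

B: The barriers, then.

A: Barriers are counted from the reactant at its lowest located minimum; unless something else is named they are given in electronic energy, in the gas phase, at ωB97M-V/def2-TZVP//B3LYP-D3(BJ)/def2-SVP. The blind forecast that the tert-butyl member would have the lower barrier holds: the barrier in electronic energy above the reactant at its lowest located minimum at ωB97M-V/def2-TZVP//B3LYP-D3(BJ)/def2-SVP in the gas phase for the tert-butyl member, 31.0 kcal/mol, is lower than that for the methoxymethyl member, 33.9 kcal/mol.

B: And the spacing between them?

A: The blind forecast of 1.5 kcal/mol for the gap by which the tert-butyl member would lie below the other, both barriers taken in electronic energy above the reactant at its lowest located minimum at ωB97M-V/def2-TZVP//B3LYP-D3(BJ)/def2-SVP in the gas phase, came out 1.4 kcal/mol too small, which counts as a hit.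

B: Put that as a plain difference between the members.

A: In the calculation, the barrier in electronic energy above the reactant at its lowest located minimum at ωB97M-V/def2-TZVP//B3LYP-D3(BJ)/def2-SVP in the gas phase of the methoxymethyl member lies 2.9 kcal/mol above that of the tert-butyl member.

B: Now the transition states. The group stands on C6. The bond to ask about is C6-S7, then C9-S7.

A: Charges are IAO charges and bond orders are Wiberg bond orders in the IAO basis, at B3LYP-D3(BJ)/def2-SVP. C6-S7 and C9-S7 are about equally far along at the transition state of the tert-butyl member. For the other group, at the transition state of the methoxymethyl member, C9-S7 and C6-S7 are about equally far along. The two members are about the same in the share of its change in bond order that C6-S7 has made, the share of its change in bond order that C9-S7 has made, the charge on C6 and the charge on C9, all at the transition state.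

B: Where does each saddle point sit on the path?

A: The transition state is central in both members.

B: And the sulfur that departs?

A: The optimised structures have S7 with a charge of 1.50 e at the transition state of the tert-butyl member, beside S7 with a charge of 1.52 e at the transition state of the methoxymethyl member.

B: Where does the step end?

A: In the computed energies, the reaction energy in electronic energy between the separate, relaxed molecules of the two sides at ωB97M-V/def2-TZVP//B3LYP-D3(BJ)/def2-SVP in the gas phase for the tert-butyl member, 16.0 kcal/mol, is lower than that for the methoxymethyl member, 17.3 kcal/mol.

B: And the barriers at the level used for the geometries?

A: For those, the barrier in electronic energy above the reactant at its lowest located minimum at B3LYP-D3(BJ)/def2-SVP in the gas phase for the tert-butyl member, 18.3 kcal/mol, is lower than that for the methoxymethyl member, 21.1 kcal/mol.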